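The rings of molecule A, `CCc1cccc[c:5]1[NH:3][C:8](=[O:4])[C@@H:7]1CCCN1S(=O)(c1cccc2ccc[n:6]c12)=[O:1]`, are a benzene ring carrying an ethyl group, a pyrrolidine ring and a quinoline. The amide C8-N3 joins the benzene ring, through C5, to the pyrrolidine carbon C7, and a sulfonyl group joins the pyrrolidine nitrogen to the quinoline at the carbon beside the ring fusion, on the side of N6.

The rings of molecule B, `CN1CCN(C)[C@H](c2ccc(Nc3nc(-c4ccc[c:13]([NH:10][C:11](=[O:12])[c:14]5sc6c([cH:15]5)CCCC6)c4F)cn(C)c3=O)cc2)C1=O`, lie along a chain. A piperazinone with a methyl group on each nitrogen is bonded to a benzene ring, an amine nitrogen leads from that ring to a methylated pyrazinone, and the pyrazinone is bonded directly to a fluorobenzene ring. The amide C11-N10 then joins that ring, through C13, to a thiophene fused to a cyclohexene ring.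

The step, each time, is a rotation about the bond from carbon to nitrogen in an N-aryl amide. In both drawings the amide nitrogen carries a hydrogen and an aromatic ring, and the ring position beside the nitrogen-bearing carbon is substituted: ethyl in molecule A, fluorine in molecule B. A neural network potential named OrbMol v2 supplied both energies and geometries. The carbonyl carbons differ: C8 bears the saturated carbon C7, whose ring nitrogen holds the sulfonyl quinoline, whereas C11 bears the aromatic thiophene carbon C14.

The account of molecule A begins with the amide itself. C5 and H3 of molecule A trade places: C5 is on the side of O4 in the starting form, H3 in the final form. In the starting form C8-N3 of molecule A is 1.36 Å, at the top of the barrier 1.43 Å, in the final form 1.37 Å. The sulfonyl oxygen O1 and the quinoline nitrogen N6 are the atoms to follow around the amide hydrogen. H3···O1 of molecule A goes from 2.0 Å in the starting form to 2.6 Å at the top of the barrier and to 4.8 Å in the final form. At the top of the barrier the distance H3···N6 of molecule A comes to 2.3 Å; it is 2.8 Å in the starting form and 3.7 Å in the final form. C5-N3 of molecule A turns as well on the way, and the group joined through C8-C7 of molecule A turns as well. The zero is the starting minimum, in gas-phase electronic energy. This rotation demands a climb of 18.3 kcal/mol to the saddle point for molecule A. A single starting conformer stands behind each barrier. The second minimum of molecule A sits 8.0 kcal/mol above the first.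

The account of molecule B follows the same order, starting from the amide between the fluorobenzene and thiophene rings. The side of O12 of molecule B is held by C13 in the starting form and by H10 in the final form. C11-N10 of molecule B is 1.37 Å in the starting form, 1.45 Å at the top of the barrier and 1.38 Å in the final form. The torsions come next. At the top of the barrier the torsion angle O12-C11-N10-H10 of molecule B comes to 70°; it is about 170° in the starting form and about 10° in the final form. The torsion O12-C11-N10-C13 of molecule B goes from about -5° in the starting form to -62° at the top of the barrier and to about -160° in the final form. At the top of the barrier both groups on N10 of molecule B lean toward O12, one on each face of the carbonyl plane. The nitrogen and the remaining bonds of the amide complete the description. In the starting form the sum of the three bond angles at N10 of molecule B is 360°, at the top of the barrier about 340°, in the final form 359°. C11-C14 of molecule B moves from 1.48 Å through 1.46 Å at the top of the barrier to 1.48 Å. In the starting form C11-O12 of molecule B is 1.22 Å, at the top of the barrier 1.21 Å, in the final form 1.22 Å. At the top of the barrier the tilt about C11-C14, counted from flat, of molecule B comes to about 5°; it is about 15° in the starting form and about 30° in the final form. C13-N10 of molecule B turns as well on the way, and C11-C14 of molecule B turns as well on the way. This rotation requires a 12.9 kcal/mol barrier for molecule B. The step of molecule B ends 4.3 kcal/mol above its start, which leaves a return barrier of molecule B of 8.6 kcal/mol. OrbMol v2 aims to copy ωB97M-V/def2-TZVPD.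

The comparison rests on the climbs given above. One transition state was found in each molecule, and others may exist. Which drawing carries the higher barrier? Molecule A has the higher barrier, 5.4 kcal/mol above that of molecule B. Molecule A has the sulfonyl quinoline beside its amide, and molecule B has the thiophene on C11. These are different molecules, so a gap in barrier need not come from the axis alone.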